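How high is the barrier of the step below at each of several levels of theory, when every level works on the same optimised structures?

The reactant is `COC(OC)[C:3]1=[C:8](Cl)[CH2:5][S:7](=O)(=O)[CH2:2]1`, and its ring has five atoms: C3, C8, C5, S7 and C2. C3 and C8 share the ring double bond. C3 carries a carbon with two methoxy groups, and C8 carries a chlorine atom. Each of these two alkene carbons has a methylene neighbour in the ring: C2 stands next to C3, and C5 next to C8. S7 closes the ring between the two methylene carbons and bears two oxygen atoms.

The whole step as drawn is `COC(OC)[C:3]1=[C:8](Cl)[CH2:5][S:7](=O)(=O)[CH2:2]1>>COC(OC)[C:3]([C:8](Cl)=[CH2:5])=[CH2:2].O=[S:7]=O`. As drawn, from left to right, this step is a cheletropic loss of sulfur dioxide from a 3-sulfolene to a diene. Reading the two sides against each other, C5-S7 and C2-S7 break, so S7 leaves with both of its oxygen atoms. C5-C8 rises to a double bond, and so does C3-C2, while C8-C3 drops to a single bond. The chlorine atom stays on C8, the carbon with the two methoxy groups stays on C3, and C5 and C2 end up as methylene ends of an open chain.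

The saddle point and the minima on both sides were optimised at B3LYP-D3(BJ)/def2-SVP, and every other level named here is a single point on those geometries. How high is the barrier at the geometry's own level? What does each of the other levels give for the same structures? How far does each of them stand from the geometry's own number?

For the energies, energies are given in electronic energy at B3LYP-D3(BJ)/def2-SVP in the gas phase, unless something else is named, and a barrier is counted from the reactant at its lowest located minimum. The geometry's own level gives a 22.4 kcal/mol barrier in electronic energy above the reactant at its lowest located minimum at B3LYP-D3(BJ)/def2-SVP in the gas phase.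

The single points come next. The calculation has a 24.1 kcal/mol barrier in electronic energy above the reactant at its lowest located minimum at B3LYP/6-31G(d)//B3LYP-D3(BJ)/def2-SVP in the gas phase. Beside it stands a 24.5 kcal/mol barrier in electronic energy above the reactant at its lowest located minimum at B3LYP-D3(BJ)/6-31G(d)//B3LYP-D3(BJ)/def2-SVP in the gas phase. The next single point brings a 31.2 kcal/mol barrier in electronic energy above the reactant at its lowest located minimum at ωB97X-D/def2-SVP//B3LYP-D3(BJ)/def2-SVP in the gas phase. The series closes with a 36.1 kcal/mol barrier in electronic energy above the reactant at its lowest located minimum at ωB97X-D/def2-TZVP//B3LYP-D3(BJ)/def2-SVP in the gas phase.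

Now the two sides of the step, the sulfone on the left and the separate diene and sulfur dioxide on the right. At the geometry's own level they stand apart by a 10.8 kcal/mol reaction energy in electronic energy between the separate, relaxed molecules of the two sides at B3LYP-D3(BJ)/def2-SVP in the gas phase. The single points, in the same sequence, start with a 6.4 kcal/mol reaction energy in electronic energy between the separate, relaxed molecules of the two sides at B3LYP/6-31G(d)//B3LYP-D3(BJ)/def2-SVP in the gas phase. Then comes a 13.7 kcal/mol reaction energy in electronic energy between the separate, relaxed molecules of the two sides at B3LYP-D3(BJ)/6-31G(d)//B3LYP-D3(BJ)/def2-SVP in the gas phase. The third entry is a 15.0 kcal/mol reaction energy in electronic energy between the separate, relaxed molecules of the two sides at ωB97X-D/def2-SVP//B3LYP-D3(BJ)/def2-SVP in the gas phase. The last is a 19.8 kcal/mol reaction energy in electronic energy between the separate, relaxed molecules of the two sides at ωB97X-D/def2-TZVP//B3LYP-D3(BJ)/def2-SVP in the gas phase.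

That leaves the distance of each single-point barrier from the geometry's own number, taken in the same sequence of levels. In electronic energy in the gas phase, the change from B3LYP-D3(BJ)/def2-SVP to B3LYP/6-31G(d)//B3LYP-D3(BJ)/def2-SVP raises the barrier, counted from the reactant at its lowest located minimum, by 1.7 kcal/mol. Next, in electronic energy in the gas phase, the change from B3LYP-D3(BJ)/def2-SVP to B3LYP-D3(BJ)/6-31G(d)//B3LYP-D3(BJ)/def2-SVP raises the barrier, counted from the reactant at its lowest located minimum, by 2.1 kcal/mol. Then, in electronic energy in the gas phase, the change from B3LYP-D3(BJ)/def2-SVP to ωB97X-D/def2-SVP//B3LYP-D3(BJ)/def2-SVP raises the barrier, counted from the reactant at its lowest located minimum, by 8.8 kcal/mol. Finally, in electronic energy in the gas phase, the change from B3LYP-D3(BJ)/def2-SVP to ωB97X-D/def2-TZVP//B3LYP-D3(BJ)/def2-SVP raises the barrier, counted from the reactant at its lowest located minimum, by 13.7 kcal/mol.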